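`C=[CH:2][CH:9](C)[O:5][NH:4][CH:8]=O`

Three bonds have to be dealt with: C8-C2 forms, C9-C2 breaks, N4-C8 breaks. That is what the drawn structures demand, and a sceptic takes nothing beyond it on trust.

The reactant is `C=[CH:2][CH:9](C)[O:5][NH:4][CH:8]=O`. In it C9 carries a methyl group, the vinyl group through C2, and the oxygen O5. O5 is bonded to N4, and N4 carries the formyl carbon C8. The products are `[H]/[N:4]=[O+:5]/[CH-:9]C` and `C=[CH:2][CH:8]=O`. In the second of them the vinyl carbon C2 is bonded to the formyl carbon C8, so the formyl group has left nitrogen and the vinyl group has left C9. The other fragment keeps the chain of N4, O5 and C9, drawn with a positive charge on O5 and a negative one on C9.

What has to be known? Where do the atoms stand at the start of the stretch in which the bonds change, and what is the energy there? Where does the transition state lie, and how high? Do the making of C8-C2 and the breaking of N4-C8 go together or one after the other?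

Two conventions are needed to make any number readable. On energies: unless something else is named, an energy here is an electronic energy at B3LYP-D3(BJ)/def2-SVP in the gas phase, and a barrier is counted from the minimum at the reactant end of the path. On bonds: the bond orders are of Wiberg's kind, in the IAO basis.

The place to look at the outset is the gap between C2 and C8, set beside the two bonds that are still drawn as single bonds. In the calculation, 1% into the stretch of the path in which the bonds change, the electronic energy at B3LYP-D3(BJ)/def2-SVP in the gas phase stands at 20.0 kcal/mol above the minimum at the reactant end of the path; C8-C2 is 2.65 Å long (bond order 0.02), C9-C2 is 1.52 Å long (1.00), N4-C8 is 1.44 Å long (1.03).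

What to look at next is the same triple of contacts at the middle of the stretch: the distance from C8 to C2, the bond from C9 to the vinyl carbon, and the bond from nitrogen to the formyl carbon. There, 50% into that stretch the energy stands at 77.9 kcal/mol; C8-C2 is 1.68 Å long (bond order 0.70), C9-C2 is 1.88 Å long (0.60), N4-C8 is 1.56 Å long (0.82).

Is that point already the top? On the location of the saddle point, the transition state comes at 59% of the stretch of the path in which the bonds change. By the measure of the bonds themselves, judged by how far the bond changes have come, the transition state is central.

How high is the top, then? The computed path has a barrier in electronic energy above the minimum at the reactant end of the path at B3LYP-D3(BJ)/def2-SVP in the gas phase that comes to 80.5 kcal/mol. Does a second treatment of the energy on the same geometries give another figure? It yields a barrier in electronic energy above the minimum at the reactant end of the path at ωB97M-V/def2-TZVP//B3LYP-D3(BJ)/def2-SVP in the gas phase that comes to 81.5 kcal/mol.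

One question is still open, that of the sequence for the formyl carbon, which trades one partner for another. Two markers bear on it. For the new bond, C8-C2 reaches half of its change at 43% of the stretch of the path in which the bonds change. For the bond to nitrogen, N4-C8 reaches half of its change at 70% of that stretch. The computed bond orders give the sequence itself: along the path N4-C8 lags behind C8-C2.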